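The azide `C[N:5]=[N+:4]=[N-:1]` and the alkyne `O=[N+]([O-])c1cccc([C:7]#[CH:2])c1` are the same starting structures for two rival paths, and the paths differ in which end of the azide meets which end of the alkyne. In the azide chain, N5 carries the methyl group, N4 stands in the middle and N1 is the terminal nitrogen. In the alkyne, C2 is the terminal carbon, bearing the hydrogen, and C7 is the substituted carbon, bearing a benzene ring with a nitro group meta to the alkyne. Two new bonds are needed in either case, and two pairings of the ends are open. One path sets the substituted carbon at the substituted nitrogen: `C[N:5]=[N+:4]=[N-:1].O=[N+]([O-])c1cccc([C:7]#[CH:2])c1>>C[n:5]1[n:4][n:1][cH:2][c:7]1-c1cccc([N+](=O)[O-])c1`. Here N5-C7 forms and N1-C2 forms, and the product `Cn1nncc1-c1cccc([N+](=O)[O-])c1` has the aryl ring on the ring carbon bonded to the methyl-bearing nitrogen. The other path sets the substituted carbon at the terminal nitrogen: `C[N:5]=[N+:4]=[N-:1].O=[N+]([O-])c1cccc([C:7]#[CH:2])c1>>C[n:5]1[n:4][n:1][c:7](-c2cccc([N+](=O)[O-])c2)[cH:2]1`. Here N5-C2 forms and N1-C7 forms, and the product `C[n:5]1[cH:2][c:7](-c2cccc([N+](=O)[O-])c2)[n:1][n:4]1` has the aryl ring on the ring carbon bonded to N1. Both products are five-membered rings of three nitrogens and two carbons, and they are isomers: the atoms are the same, and the connection of the two alkyne carbons to the two azide ends is swapped. N4 takes part in neither new bond on either path. Three questions stand open. How long are the new bonds at each saddle point? How high is each barrier? And how do the two products compare in energy?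

Take the pairing of C7 with N5 and C2 with N1. Its optimised saddle point shows lengths of 2.23 Å for N5-C7 and 2.12 Å for N1-C2 at the transition state of the substituted carbon at substituted nitrogen path. Bond orders are Wiberg bond orders in the IAO basis, at B3LYP-D3(BJ)/def2-SVP. With that measure in hand, how do these two bonds compare in progress? For this pairing, N1-C2 and N5-C7 are about equally far along at the transition state of the substituted carbon at substituted nitrogen path. Now the pairing of C7 with N1 and C2 with N5. Its optimised structure has lengths of 2.13 Å for N5-C2 and 2.27 Å for N1-C7 at the transition state of the substituted carbon at terminal nitrogen path. The same question goes to this pair of bonds, and in the calculation N5-C2 and N1-C7 are about equally far along at the transition state of the substituted carbon at terminal nitrogen path.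

The next question is the height of each saddle point. For these heights, here the level is ωB97M-V/def2-TZVP//B3LYP-D3(BJ)/def2-SVP in the gas phase, energies are told in electronic energy and a barrier is measured from the separated molecules, save where something else is named. Set side by side, the barrier in electronic energy above the separated molecules at ωB97M-V/def2-TZVP//B3LYP-D3(BJ)/def2-SVP in the gas phase on the substituted carbon at terminal nitrogen path, 19.4 kcal/mol, and that on the substituted carbon at substituted nitrogen path, 18.6 kcal/mol, are about the same. As a single gap, the barrier in electronic energy above the separated molecules at ωB97M-V/def2-TZVP//B3LYP-D3(BJ)/def2-SVP in the gas phase of the substituted carbon at substituted nitrogen path and that of the substituted carbon at terminal nitrogen path lie 0.8 kcal/mol apart, which counts as about the same. On the question of a verdict, the substituted carbon at substituted nitrogen path and the substituted carbon at terminal nitrogen path lie too close to name a winner.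

What then separates the two saddle points? Taken over both new bonds, the two paths are about the same in the mean share of their change in bond order that the two forming bonds have made and the synchronicity, all at the transition state. Where does each saddle point lie along its own path? Here the transition state is early in both paths. The two paths part at the products, where the aryl ring stands on the ring carbon bonded to N5 in one isomer and to N1 in the other. For these two isomers, the reaction energy in electronic energy between the separate, relaxed molecules of the two sides at ωB97M-V/def2-TZVP//B3LYP-D3(BJ)/def2-SVP in the gas phase on the substituted carbon at terminal nitrogen path, -77.5 kcal/mol, is lower than that on the substituted carbon at substituted nitrogen path, -74.5 kcal/mol. A second pair of barriers closes the comparison: the barrier in electronic energy above the separated molecules at B3LYP-D3(BJ)/def2-SVP in the gas phase on the substituted carbon at terminal nitrogen path, 14.0 kcal/mol, and that on the substituted carbon at substituted nitrogen path, 13.0 kcal/mol, are about the same.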